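How far apart do two kinds of calculation put the barrier of this step, and what should I allow for on a next step like it?

Start with the groups at the reacting atoms, in the reaction as drawn: `FC(F)(F)[C:5]([O:9][C@H:3](C1OCCO1)[CH:6]=[CH2:7])=[NH:8]>>FC(F)(F)[C:5](=[O:9])[NH:8][CH2:7]/[CH:6]=[CH:3]/C1OCCO1`.

As drawn, from left to right, this step is a [3,3]-sigmatropic rearrangement of an allylic imidate to an amide (the Overman type).

In the reactant, C5 carries the trifluoromethyl group, a double bond to N8, which bears one hydrogen, and a single bond to O9. O9 links C5 to C3. C3 is a stereocentre and bears one hydrogen, a five-membered ring with two oxygen atoms, joined through the ring carbon between those oxygens, and the vinyl group made up of C6 and C7. C7 is the methylene end of that vinyl group.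

Now the bonds, taken between their labelled atoms. N8-C7 forms, and O9-C3 breaks. C5-O9 rises to a double bond, while N8-C5 drops to a single bond. C3-C6 rises to a double bond, while C6-C7 drops to a single bond.

What is new in the product is an amide, with O9 as the carbonyl oxygen on C5 and with N8 bearing one hydrogen and C7, and an E double bond between C6 and C3, with C3 bearing one hydrogen and the ring.

On geometries from B3LYP-D3(BJ)/def2-SVP throughout: electronic energies in the gas phase, with barriers from the reactant at its lowest located minimum.

This step's barrier reads 37.0 kcal/mol at M06-2X/def2-TZVP and 34.9 kcal/mol at ωB97M-V/def2-TZVP, a move by -2.1 kcal/mol.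

Its class, 211 steps computed alike, has a median of -2.1 kcal/mol for that change, with eight of ten from -3.0 kcal/mol to -1.3 kcal/mol: this step lies inside that span.

An estimate for a next step of the class computed alike: its barrier at M06-2X/def2-TZVP and the class's median on top, 0.9 kcal/mol either way, for the barrier at ωB97M-V/def2-TZVP; eight of ten or more of the counted steps bear that out.

If nothing is added, this step's barrier at M06-2X/def2-TZVP is 2.1 kcal/mol off the one at ωB97M-V/def2-TZVP; once the median is added the distance is 0.0 kcal/mol (the sum: 34.9 kcal/mol): within the allowance.

This step belongs to the 211 steps counted.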